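What sits on the reacting atoms as drawn? Take the cyclopropyl member as the example: `C1CC1[N+:8](=[CH2:9])[O-:2].C[C:7]#[C:6]Br>>C[C:7]1=[C:6](Br)[CH2:9][N:8](C2CC2)[O:2]1`. On the alkyne `C[C:7]#[C:6]Br`, C6 carries the bromine and C7 carries the methyl group. On the other partner, C9 is a methylene end, O2 carries the formal negative charge, and N8 carries the formal positive charge and the group that varies.

Which bonds have to change? C9-C6 forms and O2-C7 forms. The reacting atoms C9, C6, C7, O2 and N8 make a ring of five atoms at the transition state. C9-N8 drops to a single bond. C6-C7 is drawn triple in the reactant and double in the product.

What differs from member to member? The alkyne and the bonds that change are common to all five, and only the group on N8 varies. The partners are `[CH2:9]=[N+:8]([O-:2])C1CC1` for the cyclopropyl member, `[CH2:9]=[N+:8]([O-:2])CC` for the ethyl member, `C=CC[N+:8](=[CH2:9])[O-:2]` for the allyl member, `[CH2:9]=[N+:8]([O-:2])c1ccccc1` for the phenyl member and `[CH2:9]=[N+:8]([O-:2])CC(=O)OC` for the (methoxycarbonyl)methyl member. In every member the group is bonded to N8 and to neither C9 nor O2. It stands one atom away from each of them.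

The atom bonded to N8 sorts the members as drawn. The ethyl, allyl and (methoxycarbonyl)methyl groups attach through a methylene carbon. The cyclopropyl and phenyl groups attach through a ring carbon, of a three-membered ring and a six-membered ring. Beyond its methylene carbon, the allyl group carries a carbon-carbon double bond and the (methoxycarbonyl)methyl group carries an ester.

What would the structures alone lead one to expect for the barriers? The forecaster reasoned that the group would act mostly electronically, by tuning how electron-rich the dipole is. The forecaster expected that the alkyl groups would give the lowest barriers and that ethyl would be the lowest of all. The forecaster thought that allyl would sit just above ethyl, because its double bond would make the attached carbon slightly less donating. The forecaster argued that cyclopropyl would stand a little above allyl, because its ring would spread the positive character on nitrogen and stabilize the reactant. The forecaster reasoned that the ester would pull electron density from nitrogen and that the (methoxycarbonyl)methyl member would come next. The forecaster judged that phenyl would have the highest barrier, because conjugation with the ring would stabilize the reactant and forming the new bonds would cost that conjugation.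

A comparison of barriers needs a stated yardstick: what follows is electronic energy at ωB97M-V/def2-TZVP on geometries from B3LYP-D3(BJ)/def2-SVP in the gas phase wherever nothing else is named, with each barrier counted from the separated molecules. Concerning the sequence of the five members, the blind forecast that the barriers would rise in the order the ethyl member, the allyl member, the cyclopropyl member, the (methoxycarbonyl)methyl member and the phenyl member does not hold: in rising order of the barrier in electronic energy above the separated molecules at ωB97M-V/def2-TZVP//B3LYP-D3(BJ)/def2-SVP in the gas phase: the (methoxycarbonyl)methyl member, 9.5 kcal/mol, and the phenyl member, 9.5 kcal/mol, about the same; the allyl member, 11.9 kcal/mol, and the ethyl member, 12.3 kcal/mol, and the cyclopropyl member, 12.8 kcal/mol, about the same.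

How wide is the spread? The series covers a range of 3.3 kcal/mol between the lowest and the highest value of the barrier in electronic energy above the separated molecules at ωB97M-V/def2-TZVP//B3LYP-D3(BJ)/def2-SVP in the gas phase in the series. Does that width depend on the energy method? With the method used for the geometries, the series covers a range of 4.2 kcal/mol between the lowest and the highest value of the barrier in electronic energy above the separated molecules at B3LYP-D3(BJ)/def2-SVP in the gas phase in the series.

How far have the bonds come at the saddle point? For this question, the bond orders are of Wiberg's kind, in the IAO basis, at B3LYP-D3(BJ)/def2-SVP. On the place along the path, the transition state is early in all five members. Start with the cyclopropyl, ethyl and allyl groups: the two forming bonds have made 29% of their change in bond order on average at the transition state of the cyclopropyl member, the two forming bonds have made 29% of their change in bond order on average at the transition state of the ethyl member, and the two forming bonds have made 28% of their change in bond order on average at the transition state of the allyl member. For the other two, the two forming bonds have made 26% of their change in bond order on average at the transition state of the phenyl member, and the two forming bonds have made 27% of their change in bond order on average at the transition state of the (methoxycarbonyl)methyl member.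

An average covers two bonds, and each deserves a separate look. Take the phenyl group: C9-C6 has made 30% of its change in bond order at the transition state of the phenyl member, and O2-C7 has made 22% of its change in bond order. Now the ester-bearing group: C9-C6 has made 31% of its change in bond order at the transition state of the (methoxycarbonyl)methyl member, and O2-C7 has made 23% of its change in bond order.

How evenly do the changes run at the saddle point? The optimised structures give a synchronicity of 0.83 at the transition state of the cyclopropyl member, a synchronicity of 0.85 at the transition state of the ethyl member and a synchronicity of 0.85 at the transition state of the allyl member. The two remaining members have a synchronicity of 0.83 at the transition state of the phenyl member and a synchronicity of 0.86 at the transition state of the (methoxycarbonyl)methyl member.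

One quantity is still open, the energy of the closed ring against the two starting molecules. In the calculation, in rising order of the reaction energy in electronic energy between the separate, relaxed molecules of the two sides at ωB97M-V/def2-TZVP//B3LYP-D3(BJ)/def2-SVP in the gas phase: the (methoxycarbonyl)methyl member, -60.1 kcal/mol; the phenyl member, -58.9 kcal/mol; the allyl member, -57.2 kcal/mol, and the cyclopropyl member, -57.1 kcal/mol, and the ethyl member, -56.5 kcal/mol, about the same.

Does the reaction energy go along with the barrier here?

Among the five members, in every pair that differs in both, the lower barrier in electronic energy above the separated molecules at ωB97M-V/def2-TZVP//B3LYP-D3(BJ)/def2-SVP in the gas phase goes with the lower reaction energy between the separate, relaxed molecules of the two sides.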